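How high is the barrier of the step below, how long are its two changing bonds at the transition state, and where on the path does that transition state lie?

The forecaster could see the structures, the bonds that change, the level, the medium and this question; it could see no number of the calculation. The step as drawn is `CCC(=O)[c:11]1[cH:3]cc[c:10]([O:7][CH2:4][CH:9]=[CH2:2])[cH:8]1>>CCC(=O)[C:11]1=[CH:3]C=C[C:10](=[O:7])[C@H:8]1[CH2:2][CH:9]=[CH2:4]`. The step drawn here, read from left to right, is a Claisen-type [3,3]-sigmatropic rearrangement of an allyl vinyl or allyl aryl ether, sulfide or amine.

In the reactant, O7 links the ring carbon C10 to an allyl chain whose atoms run C4, C9, C2, with the double bond between C9 and C2. C8 is the ring carbon between C10 and C11, and C11 bears the propanoyl group. In the product, C2 is bound to C8, which now holds one hydrogen, and O7 is a carbonyl oxygen on C10. C8-C2 forms and O7-C4 breaks. C10-O7 rises to a double bond, C4-C9 rises to a double bond, and C9-C2 drops to a single bond. C8-C10 drops to a single bond, C11-C8 drops to a single bond, and C3-C11 rises to a double bond. The path in question passes through a boat: at the saddle point the six atoms O7, C10, C8, C2, C9 and C4 lie roughly as in the boat form of cyclohexane.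

The forecaster reasoned that the allyl chain would have to pass the propanoyl group on its way to C8, and it expected a slight rise in the barrier from that. It argued that the ketone would reduce the nucleophilic character of C8, and it expected a further penalty from that. The forecaster judged the boat less favourable than the chair, and it expected the boat barrier to sit above a chair barrier. The forecaster inferred its barrier from these three considerations. The forecaster pictured the transition state as somewhat dissociative, with the breaking O7-C4 stretched and the forming C8-C2 still long. It concluded that the transition state would be central, since the carbon-oxygen bond would be only partly broken and the carbon-carbon bond only partly formed.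

Now the calculation. Energies are given in electronic energy at ωB97M-V/def2-TZVP//B3LYP-D3(BJ)/def2-SVP in the gas phase, unless something else is named, and a barrier is counted from the reactant at its lowest located minimum. The two sides of the step are separated by a reaction energy of 9.3 kcal/mol in electronic energy between the separate, relaxed molecules of the two sides at ωB97M-V/def2-TZVP//B3LYP-D3(BJ)/def2-SVP in the gas phase. The optimised saddle point has a single imaginary frequency of 356i cm-1. Reaching it takes a barrier of 44.4 kcal/mol in electronic energy above the reactant at its lowest located minimum at ωB97M-V/def2-TZVP//B3LYP-D3(BJ)/def2-SVP in the gas phase. The blind forecast of 38.0 kcal/mol for the barrier in electronic energy above the reactant at its lowest located minimum at ωB97M-V/def2-TZVP//B3LYP-D3(BJ)/def2-SVP in the gas phase lies 6.4 kcal/mol under the calculated value.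

Next, the geometry of the two drawn bonds. For the bond being broken, the path opens with O7-C4 at 1.42 Å at the reactant end of the path, and the saddle point has O7-C4 at 2.18 Å at the transition state. The forecast of 1.95 Å for O7-C4 is 0.23 Å shorter than the calculated value. For the bond being formed, the path ends with C8-C2 at 1.57 Å at the product end of the path, and the saddle point has C8-C2 at 2.24 Å at the transition state. The forecast of 2.30 Å for C8-C2 is 0.06 Å longer than the calculated value and counts as a hit.

There remains the look of the transition state. The bond orders are of Wiberg's kind, in the IAO basis and the charges are IAO charges, at B3LYP-D3(BJ)/def2-SVP. On the ring side of the six-atom array, the saddle point has C10-O7 with a bond order of 1.46 at the transition state and C8-C10 with a bond order of 1.18. On the allyl side stand C4-C9 with a bond order of 1.53 and C9-C2 with a bond order of 1.42. Outside the array lie C11-C8 with a bond order of 1.23 and C3-C11 with a bond order of 1.49.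

The two ends of the breaking bond carry charges as well. Oxygen starts with a charge of -0.33 e on O7 at the reactant end of the path and arrives at a charge of -0.45 e on O7 at the transition state. The allyl end starts with a charge of -0.04 e on C4 at the reactant end of the path and arrives at a charge of -0.15 e on C4 at the transition state.

For the two bonds drawn as breaking and forming, the saddle point has O7-C4 with a bond order of 0.26 and C8-C2 with a bond order of 0.35. O7-C4 has covered 72% of the way to its product bond order, and C8-C2 has covered 37% of the way to its product bond order. O7-C4 is further along than C8-C2 at the transition state, and along the path O7-C4 changes before C8-C2. The path has a single stage. Of the stretching of the two forming and breaking bonds in the imaginary mode, C8-C2 makes up 54%. The two forming and breaking bonds have made 55% of their change in bond order on average at the transition state. The blind forecast that the transition state would be central holds: this is a central transition state.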